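`C=C/[CH:7]=[CH:1]\[CH:3]=[CH:8]/[CH2:4]c1ccco1>>C=C[CH2:7]/[CH:1]=[CH:3]\[CH:8]=[CH:4]\c1ccco1`

`C=C/[CH:7]=[CH:1]\[CH:3]=[CH:8]/[CH2:4]c1ccoc1>>C=C[CH2:7]/[CH:1]=[CH:3]\[CH:8]=[CH:4]\c1ccoc1`

The pair shown is made of two reactions of a single class: each time, from left to right as drawn, a [1,5]-sigmatropic hydrogen shift.

Same in the 2-furyl member, drawn first, and the 3-furyl member: an open carbon chain with the labelled run C7, C1, C3, C8, C4, a vinyl group on C7 at one end of that run and a furan ring on C4 at the other. The left-hand side of each reaction is a triene: the vinyl group, then double bonds at C1-C7 and C8-C3, and C4 as a methylene carbon carrying H4 and the ring. The right-hand side is a diene with the vinyl group kept apart from it by C7, now the methylene carbon.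

Both reactions make the same bond changes. The H4-C7 bond forms and the H4-C4 bond breaks. C3-C1 rises to a double bond, and so does C4-C8. C1-C7 drops to a single bond, and so does C8-C3.

The one thing changed between members is where the furan ring is attached. In the 2-furyl member, C4 is joined to the ring carbon next to the ring oxygen. In the 3-furyl member, C4 is joined to a ring carbon with one other ring carbon between it and the oxygen. On both sides of both reactions the ring sits directly on C4, an atom whose bonds change.

The four numbers rest on the structures optimised at B3LYP-D3(BJ)/def2-SVP; the four reaction energies are electronic energies, computed for the gas phase; a reaction energy is, for both members, the difference between the reactant and the product, each at its lowest located minimum, left-hand side subtracted from right-hand side; lower means more negative or less positive, and a lower member is named only where the two differ by more than 1.0 kcal/mol.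

For the reaction energy at B3LYP/def2-SVP the calculation returns -2.4 kcal/mol for the 2-furyl member and -0.5 kcal/mol for the 3-furyl member; the two differ by 1.9 kcal/mol, with the 2-furyl member the lower.

The 2-furyl member's reaction energy at B3LYP-D3(BJ)/def2-SVP amounts to -1.7 kcal/mol, the 3-furyl member's to 0.1 kcal/mol; the difference comes to 1.8 kcal/mol, and the lower value belongs to the 2-furyl member.

The difference, the 3-furyl member's reaction energy less the 2-furyl member's, is itself a reaction energy: that of a formal exchange, the 3-furyl member's reaction run forwards and the 2-furyl member's run backwards.

The 2-furyl member's reaction energy shifts by +0.7 kcal/mol between B3LYP/def2-SVP and B3LYP-D3(BJ)/def2-SVP; the 3-furyl member's shifts by +0.6 kcal/mol; the difference reads +1.9 kcal/mol at B3LYP/def2-SVP and +1.8 kcal/mol at B3LYP-D3(BJ)/def2-SVP and so changes by 0.1 kcal/mol.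

For 243 counted pairs from 139 reactions of the class, the median shift of a reaction energy is 0.7 kcal/mol in size, the median change of a difference 0.4 kcal/mol; eight in ten differences change by 1.1 kcal/mol or less; of 134 pairs with a lower member at B3LYP/def2-SVP, that member is still the lower at B3LYP-D3(BJ)/def2-SVP in 117, the other one in 2, and the call is too close in 15; this pair is one of the pairs counted for the class.

If a pair is a new one of this class, take the difference as it stands at B3LYP/def2-SVP and use that value at B3LYP-D3(BJ)/def2-SVP: eight pairs out of ten stay within 1.1 kcal/mol; the lower member stays the lower in 117 of 134 pairs that can be ranked; one reaction energy alone shifts by 0.7 kcal/mol in the median, more than the 0.4 kcal/mol of a difference but short of double; the accuracy of either level is not what these counts test.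

Carried over unchanged, this pair's difference would be off by 0.1 kcal/mol, within the 1.1 kcal/mol allowed; and the 2-furyl member keeps the lower reaction energy from B3LYP/def2-SVP to B3LYP-D3(BJ)/def2-SVP.

How often such an estimate holds was counted on some computed cases of the class; for further cases it may hold less often.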